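Look at what sits on the reacting atoms in `C[C:4]1=[C:3](c2ccc([N+](=O)[O-])cc2)[CH2:7]O[CH2:6]1>>C[c:4]1[c:3](-c2ccc([N+](=O)[O-])cc2)[cH:7]o[cH:6]1.[H][H]`. C3 carries a para-nitrophenyl group and C4 carries a methyl group, and these two ring carbons share the one carbon-carbon double bond of the ring. The nitro group sits on the phenyl ring, para to the carbon bonded to C3. Beside the double bond stand two methylene carbons: C7 is bonded to C3, C6 is bonded to C4, and each of them is also bonded to the ring oxygen. So what do you have on the left? The reactant is a dihydrofuran, a five-membered ring of one oxygen atom and four carbon atoms. Each methylene carbon holds two hydrogens, and you can name one on each after its carbon: H6 on C6 and H7 on C7.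

Now read the right-hand side. What has left the ring? Those two named hydrogens, and they appear as one molecule of dihydrogen, bonded to each other. Which bonds must change at the hydrogens? H7-C7 breaks, C6-H6 breaks, and H7-H6 forms, so you count two bonds broken and one bond formed in this single step. And the carbon skeleton? The ring keeps the same five atoms, and the product is a furan in which C6 and C7 each keep one hydrogen. As drawn, C7-C3 rises to a double bond, C4-C6 rises to a double bond, and C3-C4 drops to a single bond. You started with one double bond in the ring and you finish with two, one on each side of the ring oxygen.

No structure was relaxed in a solvent: each number there rests on single points at the gas-phase geometries and is set against the gas phase; energies are electronic, at B3LYP-D3(BJ)/def2-SVP, the barrier counted from the minimum at the reactant end of the path; 0.5 kcal/mol or less counts as about the same.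

The calculation finds a barrier of 51.0 kcal/mol in the gas phase for this step.

Acetonitrile raises the barrier by 0.3 kcal/mol in the conductor-like model and raises it by 0.4 kcal/mol in SMD: both count as about the same as in the gas phase.

Toluene raises the barrier by 0.1 kcal/mol in the conductor-like model and raises it by 0.3 kcal/mol in SMD: both count as about the same as in the gas phase.

In the conductor-like model the barrier comes out about the same in acetonitrile and in toluene: 0.2 kcal/mol apart.

The para-nitrophenyl group on C3 and the methyl group on C4 stay bonded where they are across the step.

The charges are IAO charges.

The named atoms are the ring carbons C3, C4, C6 and C7 and the hydrogens H6 and H7: at them H7-C7 and C6-H6 break, H7-H6 forms, C7-C3 and C4-C6 rise to double bonds, and C3-C4 drops to a single bond.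

The named atoms bear 0.27 e less charge, whatever its sign, at the transition state than at the reactant end of the path.

Of every 100 steps computed alike whose named atoms bear over 0.10 e less charge, signs aside, at the transition state, acetonitrile in the conductor-like model lowers the barrier in 31, leaves it about the same in 35 and raises it in 34: this step is one of the 35 with about the same barrier; in SMD acetonitrile leaves this step's barrier about the same.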